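`COC(=O)O[C:9]1=[C:7](Cl)[C:8](=[O:2])[C:1](=[O:3])[O:5]1`

Start with the ring of five atoms: C9, C7, C8, C1 and O5. C9 carries the methyl carbonate group through an oxygen and is double-bonded to C7, which carries the chlorine. C8 and C1 are bonded to each other and are both carbonyl carbons, with O2 on C8 and O3 on C1. O5 ties C1 back to C9.

The step as drawn is `COC(=O)O[C:9]1=[C:7](Cl)[C:8](=[O:2])[C:1](=[O:3])[O:5]1>>COC(=O)O[C:9]([C:7](Cl)=[C:8]=[O:2])=[O:5].[C-:1]#[O+:3]`

As drawn, from left to right, this step is a loss of carbon monoxide from a furan-2,3-dione to an alpha-oxoketene.

Reading across the arrow, O5-C1 and C1-C8 both break, so C1 leaves the ring with O3. O5-C9 rises to a double bond, C8-C7 rises to a double bond, C1-O3 rises to a triple bond, and C7-C9 drops to a single bond. The chlorine stays on C7 and the carbonate group stays on C9. Anyone planning work around this ring has three plain questions. How high is the barrier? Where do the two product molecules lie against the reactant? How far do those numbers differ from level to level?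

The saddle point and the minima on both sides were optimised at B3LYP-D3(BJ)/def2-SVP in gas phase, and each other level here is a single point on those structures. Unless something else is named, an energy here is an electronic energy at B3LYP-D3(BJ)/def2-SVP in the gas phase, and a barrier is counted from the reactant at its lowest located minimum.

For the step itself, the calculation arrives at a barrier in electronic energy above the reactant at its lowest located minimum at B3LYP-D3(BJ)/def2-SVP in the gas phase that comes to 21.2 kcal/mol. A single point on the same structures brings a barrier in electronic energy above the reactant at its lowest located minimum at B3LYP/6-31G(d)//B3LYP-D3(BJ)/def2-SVP in the gas phase that comes to 20.5 kcal/mol. The next one brings a barrier in electronic energy above the reactant at its lowest located minimum at B3LYP-D3(BJ)/def2-TZVP//B3LYP-D3(BJ)/def2-SVP in the gas phase that comes to 18.3 kcal/mol. Then comes a barrier in electronic energy above the reactant at its lowest located minimum at M06-2X/def2-TZVP//B3LYP-D3(BJ)/def2-SVP in the gas phase that comes to 22.0 kcal/mol. The last pair of single points consists of a barrier in electronic energy above the reactant at its lowest located minimum at ωB97X-D/def2-SVP//B3LYP-D3(BJ)/def2-SVP in the gas phase that comes to 25.8 kcal/mol and a barrier in electronic energy above the reactant at its lowest located minimum at ωB97X-D/def2-TZVP//B3LYP-D3(BJ)/def2-SVP in the gas phase that comes to 23.2 kcal/mol.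

Now the two sides of the arrow. Taking the levels in the same order, the calculation starts from a reaction energy of 13.3 kcal/mol in electronic energy between the separate, relaxed molecules of the two sides at B3LYP-D3(BJ)/def2-SVP in the gas phase. The next entry is a reaction energy of 10.9 kcal/mol in electronic energy between the separate, relaxed molecules of the two sides at B3LYP/6-31G(d)//B3LYP-D3(BJ)/def2-SVP in the gas phase. After it stands a reaction energy of 7.5 kcal/mol in electronic energy between the separate, relaxed molecules of the two sides at B3LYP-D3(BJ)/def2-TZVP//B3LYP-D3(BJ)/def2-SVP in the gas phase. Then comes a reaction energy of 7.7 kcal/mol in electronic energy between the separate, relaxed molecules of the two sides at M06-2X/def2-TZVP//B3LYP-D3(BJ)/def2-SVP in the gas phase. The remaining two are a reaction energy of 14.6 kcal/mol in electronic energy between the separate, relaxed molecules of the two sides at ωB97X-D/def2-SVP//B3LYP-D3(BJ)/def2-SVP in the gas phase and a reaction energy of 9.5 kcal/mol in electronic energy between the separate, relaxed molecules of the two sides at ωB97X-D/def2-TZVP//B3LYP-D3(BJ)/def2-SVP in the gas phase.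

What does each single point do to the barrier of this ring, measured against the level of the geometry? For the one with the small basis set, going from B3LYP-D3(BJ)/def2-SVP to B3LYP/6-31G(d)//B3LYP-D3(BJ)/def2-SVP, in electronic energy in the gas phase, moves the barrier, counted from the reactant at its lowest located minimum, by 0.8 kcal/mol, which counts as about the same (this shift includes the effect of dropping the dispersion correction). Keeping the dispersion-corrected level and changing its basis set, going from B3LYP-D3(BJ)/def2-SVP to B3LYP-D3(BJ)/def2-TZVP//B3LYP-D3(BJ)/def2-SVP, in electronic energy in the gas phase, lowers the barrier, counted from the reactant at its lowest located minimum, by 2.9 kcal/mol. On the next line, going from B3LYP-D3(BJ)/def2-SVP to M06-2X/def2-TZVP//B3LYP-D3(BJ)/def2-SVP, in electronic energy in the gas phase, moves the barrier, counted from the reactant at its lowest located minimum, by 0.8 kcal/mol, which counts as about the same. Then, going from B3LYP-D3(BJ)/def2-SVP to ωB97X-D/def2-SVP//B3LYP-D3(BJ)/def2-SVP, in electronic energy in the gas phase, raises the barrier, counted from the reactant at its lowest located minimum, by 4.6 kcal/mol. Finally, going from B3LYP-D3(BJ)/def2-SVP to ωB97X-D/def2-TZVP//B3LYP-D3(BJ)/def2-SVP, in electronic energy in the gas phase, raises the barrier, counted from the reactant at its lowest located minimum, by 2.0 kcal/mol.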